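`CC(C)CC[S:8][O:6][CH2:7][C:2]#[CH:5]`

The ring of five atoms at the transition state, S8, O6, C7, C2 and C5, carries every bond that changes in this reaction: `CC(C)CC[S:8][O:6][CH2:7][C:2]#[CH:5]>>CC(C)CC[S@@:8]([CH:5]=[C:2]=[CH2:7])=[O:6]`. As drawn, from left to right, this step is a [2,3]-sigmatropic rearrangement of a propargylic sulfenate to an allenyl sulfoxide. The reactant, `[CH:5]#[C:2][CH2:7][O:6][S:8]CCC(C)C`, has a sulfur atom, S8, with two neighbours: an isopentyl group and O6. Two methylene groups separate S8 from the branching carbon of the isopentyl group, and none of the bonds in that group changes. O6 links S8 to the methylene carbon C7, and C7 is attached to C2, the inner carbon of a terminal alkyne. The outer alkyne carbon, C5, bears one hydrogen, and C2 bears none. Along the chain from sulfur the atoms run O6, C7, C2, C5, so C5 stands four bonds from S8 in the reactant. C5-S8 forms, joining the alkyne end to sulfur. C7-O6 breaks, which detaches the methylene carbon from oxygen. O6-S8 rises to a double bond, and C2-C7 rises to a double bond. C5-C2, drawn as a triple bond in the reactant, is drawn as a double bond in the product. O6 has two neighbours in the reactant, S8 and C7, and one in the product, S8. The product, `[CH2:7]=[C:2]=[CH:5][S@@:8](=[O:6])CCC(C)C`, has two new features: a three-coordinate sulfur, drawn with a defined configuration and bearing O6, C5 and the isopentyl group, and an allene chain running from C5 through C2 to C7. C7 keeps its two hydrogens and C5 its one, so no hydrogen moves in this step. Neither structure carries a formal charge as drawn. Reactant and product are isomers, each with eight carbon atoms. B3LYP-D3(BJ)/def2-SVP, gas phase, for energies, geometries and harmonic frequencies alike; in this class one molecule passes through the saddle point, and both barriers count from the reactant at its lowest located minimum. Zero-point energy is what a molecule's vibrations keep at absolute zero; a barrier takes in its change from starting point to saddle point. A correction of -1.4 kcal/mol leads from 21.7 kcal/mol in electronic energy to 20.3 kcal/mol with zero-point energy. Four in five of 66 counted reactions of the class show a correction from -1.8 kcal/mol to -1.3 kcal/mol, median -1.5 kcal/mol. Among these reactions a correction of -1.5 kcal/mol brought the electronic barrier to the one with zero-point energy, within a margin of 0.3 kcal/mol, in at least four cases in five. Here: 21.7 kcal/mol less 1.5 kcal/mol leaves 20.2 kcal/mol, against 20.3 kcal/mol computed: 0.1 kcal/mol apart, inside the margin.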